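Student: the chlorodiene and the dicyanoalkene can give two different cyclohexenes, so which of the two has the smaller barrier?

Start with what the drawings show. The diene is `Cl/[CH:5]=[CH:1]/[CH:4]=[CH2:6]`: four carbons in a row, C5, C1, C4 and C6, with the chlorine on C5, while C6 is a plain methylene end. Its partner is `N#C/[CH:7]=[CH:9]/C#N`, where C7 and C9 share a double bond and each of them bears one cyano group, the two groups standing trans across that bond. In both paths C6-C7 forms and C5-C9 forms, and a six-membered carbon ring results. Inside the diene C6-C4 drops to a single bond, C1-C5 drops to a single bond, and C4-C1 rises to a double bond. In the partner C7-C9 drops to a single bond. The chlorine-bearing C5 thus becomes a neighbour of the cyano-bearing C9 in the ring.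

The fork lies in the configuration at C5 alone. Path 1 leads to `N#C[C@H:7]1[CH2:6][CH:4]=[CH:1][C@@H:5](Cl)[C@@H:9]1C#N` and path 2 leads to `N#C[C@H:7]1[CH2:6][CH:4]=[CH:1][C@H:5](Cl)[C@@H:9]1C#N`. The two products have the same atoms joined in the same way, and they differ in how the chlorine on C5 stands relative to the cyano group on C9.

What would one say from the structures alone? A forecaster who saw no number reasoned that the chlorine would make C6 the more reactive terminus of the diene. It reasoned that C6-C7 would then be the more advanced of the two new bonds. The forecaster thought that in path 1 the cyano group on C7 would lie next to the diene backbone and should draw some extra stabilisation from it. In path 1 the chlorine and the neighbouring cyano group were expected to end up on opposite sides of the ring. In path 2 they were expected to come to the same side, where two polar groups should repel each other mildly. The forecaster expected that path 1 would have the lower barrier.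

Before any energy, the convention: barriers are counted from the separated molecules; unless something else is named they are given in electronic energy, in the gas phase, at ωB97M-V/def2-TZVP//B3LYP-D3(BJ)/def2-SVP. On the two barriers, the blind forecast that path 1 would have the lower barrier does not hold: the barrier in electronic energy above the separated molecules at ωB97M-V/def2-TZVP//B3LYP-D3(BJ)/def2-SVP in the gas phase on path 2, 16.9 kcal/mol, and that on path 1, 16.8 kcal/mol, are about the same. As a gap, the barrier in electronic energy above the separated molecules at ωB97M-V/def2-TZVP//B3LYP-D3(BJ)/def2-SVP in the gas phase of path 1 and that of path 2 lie 0.1 kcal/mol apart, which counts as about the same. The calculation's own ranking is this: path 1 and path 2 lie too close to name a winner.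

Next, look at what the two saddle points are like. In each, the reacting atoms form a ring of six atoms. A word on the quantities used: bond orders are Wiberg bond orders in the IAO basis and charges are IAO charges, at B3LYP-D3(BJ)/def2-SVP. Regarding their place along the way, the transition state is early in both paths. For the pair of new bonds, C6-C7 and C5-C9 are about equally far along at the transition state of path 2. Setting one path beside the other, the two paths are about the same in the share of its change in bond order that C6-C7 has made, the share of its change in bond order that C5-C9 has made, the charge on C6, the charge on C5, the charge on C7 and the charge on C9, all at the transition state. On the product side, the reaction energy in electronic energy between the separate, relaxed molecules of the two sides at ωB97M-V/def2-TZVP//B3LYP-D3(BJ)/def2-SVP in the gas phase on path 2, -46.1 kcal/mol, and that on path 1, -45.6 kcal/mol, are about the same. Finally, at the level of the geometries themselves, the barrier in electronic energy above the separated molecules at B3LYP-D3(BJ)/def2-SVP in the gas phase on path 2, 11.2 kcal/mol, and that on path 1, 11.0 kcal/mol, are about the same.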